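The forecaster saw this drawing and the bonds that change in it: `CC(C)(C)[N+:7](=[CH2:8])[O-:1].CO[C:9]#[C:3]C>>CO[C:9]1=[C:3](C)[O:1][N:7](C(C)(C)C)[CH2:8]1`. Every number of the calculation stayed hidden from it. The step drawn here, read from left to right, is a 1,3-dipolar cycloaddition of a nitrone to an alkyne. Partner A is `[CH2:8]=[N+:7]([O-:1])C(C)(C)C`, which bears O1, N7 and C8, and partner B is `C[C:3]#[C:9]OC`, which bears C3 and C9.

What can be read off the drawing alone? The ring in the product has five atoms: O1, N7, C8, C9 and C3. C8-C9 and O1-C3 are the two new bonds. C8-N7 drops to a single bond, and the triple bond C9-C3 becomes a double bond. C3 carries a methyl group and C9 carries a methoxy group. The tert-butyl group stands on N7, next to C8.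

Everything past that point had to be reasoned. The forecaster reasoned that the methoxy group would make C3 the nucleophilic end of the alkyne and C9 the electrophilic end. It reasoned that O1 would be the nucleophilic end of the nitrone and C8 the electrophilic end. The forecaster concluded that the drawn orientation would pair like with like and would be the less well matched one. It argued that the two forming bonds should then be fairly even. The forecaster expected the tert-butyl and methoxy groups to keep C8-C9 slightly the longer of the two. It reasoned that two pi bonds traded for two sigma bonds and a ring would release much energy. The saddle point should therefore come early, with both forming bonds still long. The forecaster expected a middling barrier for this mismatched pair, somewhat above what a well-matched pairing would give.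

What has to be known to test all this? Three things: how long the forming bonds are, how far they have come, and how high the climb is. One matter comes before those: does a single saddle point carry the step? The calculation finds a single imaginary frequency of 391i cm-1, and along the path the bonds change in one stage.

Now the lengths. The optimised saddle point has C8-C9 at 2.09 Å at the transition state. The forecast of 2.28 Å for C8-C9 is 0.19 Å longer than the calculated value. The second new bond appears in the same structure with O1-C3 at 2.29 Å. The forecast of 2.22 Å for O1-C3 is 0.07 Å shorter than the calculated value and counts as a hit. The guess that C8-C9 would be the longer of the two forming bonds does not hold: it is the shorter. For reference, the closed ring has C8-C9 at 1.50 Å at the product end of the path and O1-C3 at 1.38 Å.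

Lengths need a companion measure, and that measure needs a definition: the charges are IAO charges and the bond orders are of Wiberg's kind, in the IAO basis, at B3LYP-D3(BJ)/def2-SVP. How far have the two forming bonds come at the saddle point? The computed structure has C8-C9 with a bond order of 0.36 at the transition state and O1-C3 with a bond order of 0.25. Alongside them stand C8-N7 with a bond order of 1.39, C9-C3 with a bond order of 2.35 and N7-O1 with a bond order of 1.26. The two forming bonds have made 30% of their change in bond order on average. The blind forecast that the transition state would be early holds: the saddle point is early.

Which pair of frontier orbitals stands closer in energy? The gap from the HOMO of partner B to the LUMO of partner A at B3LYP-D3(BJ)/def2-SVP, 5.6 eV, is smaller than the gap from the HOMO of partner A to the LUMO of partner B at B3LYP-D3(BJ)/def2-SVP, 7.5 eV.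

Energies remain, and they need their terms: unless the sentence names something else, read every energy as electronic energy at ωB97M-V/def2-TZVP on geometries from B3LYP-D3(BJ)/def2-SVP in the gas phase and every barrier as measured from the separated molecules. Between the two sides of the drawing stands a -54.2 kcal/mol reaction energy in electronic energy between the separate, relaxed molecules of the two sides at ωB97M-V/def2-TZVP//B3LYP-D3(BJ)/def2-SVP in the gas phase. How high is the pass between them? Level after level on the same structures (the saddle point and the minima on both sides, from B3LYP-D3(BJ)/def2-SVP), the barrier in electronic energy above the separated molecules in the gas phase reads 8.2 kcal/mol at B3LYP-D3(BJ)/def2-SVP, 12.5 kcal/mol at B3LYP-D3(BJ)/def2-TZVP, 14.8 kcal/mol at M06-2X/def2-TZVP, 7.3 kcal/mol at PBE0-D3(BJ)/def2-SVP and 13.0 kcal/mol at ωB97M-V/def2-TZVP. The blind forecast of 17.0 kcal/mol for the barrier in electronic energy above the separated molecules at ωB97M-V/def2-TZVP//B3LYP-D3(BJ)/def2-SVP in the gas phase lies 4.0 kcal/mol over the calculated value.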